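`C[N:9]=[N+:4]=[N-:1].CC(C)O[CH:8]=[C:7](C)C`

How high is the barrier when methyl azide adds to these two alkenes, and what does changing the one group on C8 do to it?

Let us begin with the drawings, and take our time over them. Both reactions start from methyl azide, `CN=[N+]=[N-]`. The isopropoxy member is `C[N:9]=[N+:4]=[N-:1].CC(C)O[CH:8]=[C:7](C)C>>CC(C)O[C@@H:8]1[N:1]=[N:4][N:9](C)[C:7]1(C)C`, and the dimethoxymethyl member is `C[N:9]=[N+:4]=[N-:1].COC(OC)[CH:8]=[C:7](C)C>>COC(OC)[C@@H:8]1[N:1]=[N:4][N:9](C)[C:7]1(C)C`. In both, C7 carries two methyl groups, and C8 carries one hydrogen and the group that varies. Two bonds form, N9-C7 and N1-C8. C7-C8 and N4-N9 each drop to a single bond, and a ring of five atoms closes.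

Now look at where the change sits. It stands on C8 itself, an atom at which a new bond forms. The isopropoxy member has an oxygen bonded straight to C8. The dimethoxymethyl member has a carbon there, and its two oxygens sit one atom removed from C8.

What might such a change do? The forecaster reasoned that N1 was the electrophilic end of the azide and N9 its nucleophilic end. It reasoned that an oxygen directly on C8 would push electron density onto C7, and that the path drawn here would run against that polarization. The forecaster expected this mismatch to be a penalty for the isopropoxy member. The forecaster pictured the dimethoxymethyl alkene as close to an ordinary one with no such penalty. The forecaster concluded that the dimethoxymethyl member would have the lower barrier, and it guessed the size of the gap as well.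

Unless something else is named, barriers are counted from the separated molecules and given in electronic energy, in the gas phase, at ωB97M-V/def2-TZVP//B3LYP-D3(BJ)/def2-SVP. On the direction of the effect, the blind forecast that the dimethoxymethyl member would have the lower barrier holds: the barrier in electronic energy above the separated molecules at ωB97M-V/def2-TZVP//B3LYP-D3(BJ)/def2-SVP in the gas phase for the isopropoxy member, 22.4 kcal/mol, is higher than that for the dimethoxymethyl member, 18.9 kcal/mol. The blind forecast of 2.0 kcal/mol for the gap by which the dimethoxymethyl member would lie below the other, both barriers taken in electronic energy above the separated molecules at ωB97M-V/def2-TZVP//B3LYP-D3(BJ)/def2-SVP in the gas phase, came out 1.5 kcal/mol too small, which counts as a hit. Read across the pair, the barrier in electronic energy above the separated molecules at ωB97M-V/def2-TZVP//B3LYP-D3(BJ)/def2-SVP in the gas phase of the isopropoxy member lies 3.5 kcal/mol above that of the dimethoxymethyl member.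

Next we go to the transition state, where the reacting atoms form a ring of five atoms in each member. By bond order is meant the Wiberg bond order in the IAO basis, at B3LYP-D3(BJ)/def2-SVP. The bond to ask about now is N1-C8, at the carbon that carries the varied group, and beside it N9-C7. In the optimised structures, N9-C7 at the transition state of the isopropoxy member, 2.19 Å, is longer than N1-C8, 2.15 Å, while N1-C8 at the transition state of the dimethoxymethyl member, 2.13 Å, is shorter than N9-C7, 2.19 Å. Setting the two members side by side, the two members are about the same in the N9-C7 distance, the N1-C8 distance, the share of its change in bond order that N9-C7 has made and the share of its change in bond order that N1-C8 has made, all at the transition state. As for the place of the saddle point on the path, the transition state is early in both members.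

The step ends in the ring products `CC(C)O[C@@H]1N=NN(C)C1(C)C` and `COC(OC)[C@@H]1N=NN(C)C1(C)C`. For these two ends of the path, the reaction energy in electronic energy between the separate, relaxed molecules of the two sides at ωB97M-V/def2-TZVP//B3LYP-D3(BJ)/def2-SVP in the gas phase for the dimethoxymethyl member, -35.0 kcal/mol, is lower than that for the isopropoxy member, -32.2 kcal/mol. For the second pair of barriers, the barrier in electronic energy above the separated molecules at B3LYP-D3(BJ)/def2-SVP in the gas phase for the dimethoxymethyl member, 12.8 kcal/mol, is lower than that for the isopropoxy member, 15.6 kcal/mol.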